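Looking at `C[Si](C)(C)[C:6]1=[CH:1][C@@H:4](C)[O:9]1>>C[Si](C)(C)[C:6](/[CH:1]=[CH:4]/C)=[O:9]`, what has to happen to O9-C4, O9-C6, C1-C4 and C6-C1?

The step drawn here, read from left to right, is a four-electron ring opening of a 2H-oxete.

Let us take those four bonds patiently, beginning with where they stand in the left-hand structure. The reactant holds a four-membered ring, and going round it you meet O9, C6, C1 and C4, then O9 again. C6-C1 is the double bond of that ring, and the other three ring bonds are single. C6 carries O9 and a trimethylsilyl group, attached through its silicon atom. C1 carries one hydrogen. C4 carries one hydrogen and a methyl group, and it is the one stereocentre drawn in the reactant.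

Now the changes, bond by bond. O9-C4 breaks, and the ring is lost with it. O9-C6 rises to a double bond. C6-C1 drops to a single bond. C1-C4 rises to a double bond. O9-C4 is the one bond that breaks outright, and no bond forms between atoms that were apart in the reactant. Every bond to silicon stays as drawn, and the methyl group stays on C4.

The product is an open chain. New in it are a carbonyl group at C6, whose carbon bears the trimethylsilyl group, and a carbon-carbon double bond between C1 and C4, drawn trans, with C6 and the methyl group on opposite sides. C4 is a stereocentre no longer.

Gas phase, electronic energies, barriers from the reactant at its lowest located minimum; the geometries come from B3LYP-D3(BJ)/def2-SVP.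

-2.7 kcal/mol: by so much this step's barrier moves from M06-2X/def2-TZVP, 30.6 kcal/mol, to ωB97M-V/def2-TZVP, 27.9 kcal/mol.

That move has a median of -2.7 kcal/mol in its class (206 steps computed alike) and runs from -3.1 kcal/mol to -2.3 kcal/mol in eight of ten: this step lies inside that span.

For a next step of this class computed alike: add the class's median to the barrier at M06-2X/def2-TZVP and allow for 0.4 kcal/mol: so near the sum came to the barrier at ωB97M-V/def2-TZVP in eight of ten or more of these steps.

On this step itself 30.6 kcal/mol with the median added gives 27.9 kcal/mol, 0.0 kcal/mol from the 27.9 kcal/mol at ωB97M-V/def2-TZVP: within that allowance.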